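`FC(F)(F)C(F)(F)[C:9](/[CH:2]=[CH:7]/CCC[CH:1]=[CH2:4])=[CH2:3]`

Two bonds have to be made, C7-C1 and C3-C4, in the reaction as drawn: `FC(F)(F)C(F)(F)[C:9](/[CH:2]=[CH:7]/CCC[CH:1]=[CH2:4])=[CH2:3]>>FC(F)(F)C(F)(F)[C:9]1=[CH:2][C@@H:7]2CCC[C@@H:1]2[CH2:4][CH2:3]1`. As drawn, from left to right, this step is an intramolecular Diels-Alder reaction.

The left side is one open chain. C3 is a methylene end, doubly bonded to C9. C9 carries the pentafluoroethyl group and is joined by a single bond to C2. C2 is doubly bonded to C7, and the drawing makes that double bond trans, with C9 and the chain on opposite sides. From C7, three methylene groups run to C1, which is doubly bonded to C4, the other methylene end of the molecule.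

The right side is a bicyclic molecule with a six-membered ring and a five-membered ring. The six-membered ring runs through C3, C9, C2, C7, C1 and C4. The five-membered ring is made of C7, C1 and the three methylene groups. The new bond C7-C1 is the one that the two rings share, and the new bond C3-C4 joins the two atoms that were methylene ends on the left.

What is gone are three double bonds: C9-C3, C7-C2 and C1-C4 each drops to a single bond. C2-C9 rises to a double bond, the one double bond of the product.

Of the reacting atoms, C3 and C4 each carry two hydrogens, while C7 and C1 each carry one hydrogen and one end of the methylene run.

The energies are electronic, in the gas phase; the geometries come from B3LYP-D3(BJ)/def2-SVP and stay the same at both levels; a reaction energy is the difference between the reactant and the product, each at its lowest located minimum. This step's reaction energy is -39.5 kcal/mol at B3LYP-D3(BJ)/def2-SVP and -33.8 kcal/mol at B3LYP-D3(BJ)/def2-TZVP, a shift of +5.7 kcal/mol. Within the class, over 360 counted steps, the same change of level shifts the reaction energy by +6.1 kcal/mol in the median, by +5.0 kcal/mol to +7.9 kcal/mol in eight of ten; this step, one of those counted, lies inside that span. Given a further step of the class, its reaction energy at B3LYP-D3(BJ)/def2-SVP plus 6.1 kcal/mol stands for the one at B3LYP-D3(BJ)/def2-TZVP, usually to within 1.8 kcal/mol, that span's farthest reach from its median; the margin tells how well the one level can stand in for the other in this class, not how accurate either is. Worked on this step, -39.5 kcal/mol plus 6.1 kcal/mol makes -33.4 kcal/mol; the calculation at B3LYP-D3(BJ)/def2-TZVP has -33.8 kcal/mol, a gap of 0.4 kcal/mol, inside the margin.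

How often such an estimate holds was counted on some computed cases of the class; for further cases it may hold less often.

On the same geometries the more reliable ωB97M-V/def2-TZVP gives this step a reaction energy of -42.5 kcal/mol.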